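`CO[C:1](=[CH2:2])[O:8][CH2:3][C:7](C(F)(F)F)=[CH2:9]`

The two reactants differ at one position: C7 carries a trifluoromethyl group in `C=C(OC)OCC(=C)C(F)(F)F` and a chloro group in `C=C(Cl)COC(=C)OC`. Nothing else differs. The trifluoromethyl member reacts as `CO[C:1](=[CH2:2])[O:8][CH2:3][C:7](C(F)(F)F)=[CH2:9]>>CO[C:1]([CH2:2][CH2:9][C:7](C(F)(F)F)=[CH2:3])=[O:8]`, and the chloro member carries the same labels on the same atoms. In each, C2-C9 forms and O8-C3 breaks, C1-O8 and C3-C7 rise to double bonds, and C2-C1 and C7-C9 drop to single bonds. At the transition state the reacting atoms form a ring of six atoms, a boat in both members.

C7 belongs to that ring. It lies on neither the forming nor the breaking bond, and it is bonded directly to C9, an end of the forming bond, and to C3, an end of the breaking bond. Three questions are open. How high is the barrier of each member? How far has each of the two bonds come at the transition state? What charge sits on the reacting atoms?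

Energies come first. Unless something else is named, an energy here is an electronic energy at ωB97M-V/def2-TZVP on geometries from B3LYP-D3(BJ)/def2-SVP in the gas phase, and a barrier is counted from the reactant at its lowest located minimum. For this pair, going from the chloro member to the trifluoromethyl member lowers the barrier in electronic energy above the reactant at its lowest located minimum at ωB97M-V/def2-TZVP//B3LYP-D3(BJ)/def2-SVP in the gas phase by 2.3 kcal/mol, from 28.7 kcal/mol to 26.4 kcal/mol.

Now the two transition states. Bond orders are Wiberg bond orders in the IAO basis and charges are IAO charges, at B3LYP-D3(BJ)/def2-SVP. As for the position on the path, the transition state is early in both members. The bond to ask about next is O8-C3, with C3 attached to C7. The share of its change in bond order that O8-C3 has made at the transition state of the trifluoromethyl member, 38%, is smaller than that at the transition state of the chloro member, 45%. The forming bond C2-C9 has C9 attached to C7, and the comparison there covers C2 as well: the two members are about the same in the share of its change in bond order that C2-C9 has made and the charge on C2, all at the transition state. Within the trifluoromethyl member, the two bonds can be set against each other: at the transition state of the trifluoromethyl member, O8-C3 and C2-C9 are about equally far along.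

Next come the charges on the two atoms beside C7. At C3, the charge on C3 at the transition state of the chloro member, -0.11 e, is more negative than that at the transition state of the trifluoromethyl member, -0.08 e. At C9, the charge on C9 at the transition state of the trifluoromethyl member, -0.20 e, is more positive than that at the transition state of the chloro member, -0.23 e. O8, the other end of the breaking bond, carries -0.42 e on O8 at the transition state of the chloro member, and the trifluoromethyl member has -0.40 e on O8 at the transition state of the trifluoromethyl member.

The step ends at `[CH2:3]=[C:7]([CH2:9][CH2:2][C:1](=[O:8])OC)C(F)(F)F` and `[CH2:3]=[C:7](Cl)[CH2:9][CH2:2][C:1](=[O:8])OC`, each with the ester group in place and C3-C7 as the double bond. For these two ends, the reaction energy in electronic energy between the separate, relaxed molecules of the two sides at ωB97M-V/def2-TZVP//B3LYP-D3(BJ)/def2-SVP in the gas phase for the chloro member, -37.6 kcal/mol, and that for the trifluoromethyl member, -37.6 kcal/mol, are about the same. The closing comparison puts the two barriers side by side once more: the barrier in electronic energy above the reactant at its lowest located minimum at B3LYP-D3(BJ)/def2-SVP in the gas phase for the trifluoromethyl member, 21.2 kcal/mol, is lower than that for the chloro member, 23.0 kcal/mol.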